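I write the step down before anything else: `Cl[C:9]1=[CH:8][CH:2]=[CH:5]C1.CCC(=O)/[CH:6]=[CH:3]\C>>CCC(=O)[C@H:6]1[C@H:5]2C[C@:9](Cl)([CH:8]=[CH:2]2)[C@H:3]1C`. I read the substituents on the reacting carbons. Chlorine sits on C9. C9 is double-bonded to C8, C8 is joined to C2, and C2 is double-bonded to C5. C5 carries only hydrogen. A ring methylene joins C5 back to C9, so this ring has five carbons. In the other molecule, C3-C6 is the double bond. A propanoyl group stands on C6, and a methyl group stands on C3.

The step drawn here, read from left to right, is a Diels-Alder reaction.

Now I commit to the bonds. C9-C3 forms and C5-C6 forms. C3-C6 drops to a single bond. C9-C8 and C2-C5 each drop to a single bond, and C8-C2 rises to a double bond. At the saddle point the reacting atoms form a ring of six atoms, and the shape is exo, with the propanoyl carbonyl group s-cis to the C3-C6 double bond.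

Next, the geometries. The saddle point and the minima on both sides were optimised at B3LYP-D3(BJ)/def2-SVP, and every other level here is a single point on those geometries. So I have two questions. How high is the barrier at each level? What does the reaction energy come to at each?

What follows is electronic energy at B3LYP-D3(BJ)/def2-SVP in the gas phase, with each barrier counted from the separated molecules, wherever nothing else is named. I start at the geometry's own level, with a barrier of 9.6 kcal/mol at B3LYP-D3(BJ)/def2-SVP in the gas phase, in electronic energy, above the separated molecules. Beside it I note a -26.2 kcal/mol reaction energy at B3LYP-D3(BJ)/def2-SVP in the gas phase, in electronic energy, between the separate, relaxed molecules of the two sides.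

I change the basis set alone. This step brings me to a barrier of 9.6 kcal/mol at B3LYP-D3(BJ)/6-31G(d)//B3LYP-D3(BJ)/def2-SVP in the gas phase, in electronic energy, above the separated molecules. The two sides stand at a -26.6 kcal/mol reaction energy at B3LYP-D3(BJ)/6-31G(d)//B3LYP-D3(BJ)/def2-SVP in the gas phase, in electronic energy, between the separate, relaxed molecules of the two sides. In electronic energy in the gas phase, the change from B3LYP-D3(BJ)/def2-SVP to B3LYP-D3(BJ)/6-31G(d)//B3LYP-D3(BJ)/def2-SVP moves the barrier, counted from the separated molecules, by 0.0 kcal/mol: the two values count as about the same.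

Now I change the functional on the original basis set. I write down a barrier of 7.3 kcal/mol at PBE0-D3(BJ)/def2-SVP//B3LYP-D3(BJ)/def2-SVP in the gas phase, in electronic energy, above the separated molecules. For the two sides I write a -35.6 kcal/mol reaction energy at PBE0-D3(BJ)/def2-SVP//B3LYP-D3(BJ)/def2-SVP in the gas phase, in electronic energy, between the separate, relaxed molecules of the two sides. In electronic energy in the gas phase, the change from B3LYP-D3(BJ)/def2-SVP to PBE0-D3(BJ)/def2-SVP//B3LYP-D3(BJ)/def2-SVP lowers the barrier, counted from the separated molecules, by 2.3 kcal/mol.

The remaining three levels change functional and basis set at once, and I take them one by one. The next entry is a barrier of 12.7 kcal/mol at M06-2X/6-311+G(d,p)//B3LYP-D3(BJ)/def2-SVP in the gas phase, in electronic energy, above the separated molecules. With it goes a -30.6 kcal/mol reaction energy at M06-2X/6-311+G(d,p)//B3LYP-D3(BJ)/def2-SVP in the gas phase, in electronic energy, between the separate, relaxed molecules of the two sides. In electronic energy in the gas phase, the change from B3LYP-D3(BJ)/def2-SVP to M06-2X/6-311+G(d,p)//B3LYP-D3(BJ)/def2-SVP raises the barrier, counted from the separated molecules, by 3.1 kcal/mol.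

On to the next level, where I find a barrier of 15.7 kcal/mol at ωB97M-V/def2-TZVP//B3LYP-D3(BJ)/def2-SVP in the gas phase, in electronic energy, above the separated molecules. Its partner is a -30.3 kcal/mol reaction energy at ωB97M-V/def2-TZVP//B3LYP-D3(BJ)/def2-SVP in the gas phase, in electronic energy, between the separate, relaxed molecules of the two sides. In electronic energy in the gas phase, the change from B3LYP-D3(BJ)/def2-SVP to ωB97M-V/def2-TZVP//B3LYP-D3(BJ)/def2-SVP raises the barrier, counted from the separated molecules, by 6.1 kcal/mol.

One level remains, and it gives a barrier of 18.5 kcal/mol at ωB97X-D/def2-TZVP//B3LYP-D3(BJ)/def2-SVP in the gas phase, in electronic energy, above the separated molecules. I pair that with a -27.1 kcal/mol reaction energy at ωB97X-D/def2-TZVP//B3LYP-D3(BJ)/def2-SVP in the gas phase, in electronic energy, between the separate, relaxed molecules of the two sides. In electronic energy in the gas phase, the change from B3LYP-D3(BJ)/def2-SVP to ωB97X-D/def2-TZVP//B3LYP-D3(BJ)/def2-SVP raises the barrier, counted from the separated molecules, by 8.9 kcal/mol.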